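Bonds to make in `Fc1ccc([C:6]#[N+:9][CH2-:2])cc1.C/[CH:3]=[CH:5]\C(F)(F)F>>C[C@H:3]1[CH2:2][N:9]=[C:6](c2ccc(F)cc2)[C@H:5]1C(F)(F)F`: C6-C5 and C2-C3. Bonds to break outright: none as drawn, but C5-C3 drops to a single bond and C6-N9 drops from a triple to a double bond.

The starting structures, atom by atom. In `[CH2-:2][N+:9]#[C:6]c1ccc(F)cc1`, C6 carries the fluorophenyl ring, with the fluorine para to it, N9 carries the formal plus charge, and C2 is the methylene end with the formal minus charge, bonded to N9. C2-N9 is drawn single here and single in the product. In `C/[CH:3]=[CH:5]\C(F)(F)F`, C3 carries the methyl group and C5 the trifluoromethyl group, the two cis across the double bond, and each of C3 and C5 keeps one hydrogen.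

The pairing is fixed by the labels: C2 goes to C3, C6 goes to C5, so a ring closes through N9. The product `C[C@H]1CN=C(c2ccc(F)cc2)[C@H]1C(F)(F)F` holds a five-membered ring with one nitrogen in it and one carbon-nitrogen double bond. Its two ring carbons bearing the methyl and trifluoromethyl groups are stereocentres, written with their configuration in the drawing.

The step drawn here, read from left to right, is a 1,3-dipolar cycloaddition of a nitrile ylide to an alkene. The path has a single stage.

One convention for what comes: unless something else is named, barriers are counted from the complex of the two partners and given in electronic energy, in the gas phase, at B3LYP-D3(BJ)/def2-SVP. For the bonds, by bond order is meant the Wiberg bond order in the IAO basis, by charge the IAO charge.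

In the calculation, keep an eye on the atom pairs C6, C5 and C2, C3: 1% into the stretch of the path in which the bonds change, the electronic energy at B3LYP-D3(BJ)/def2-SVP in the gas phase stands at 2.0 kcal/mol above the complex of the two partners; C6-C5 is 2.75 Å long (bond order 0.06), C2-C3 is 2.88 Å long (0.07).

Where does the transition state lie? The transition state is reached at 33% of the stretch of the path in which the bonds change.

How high is it? The transition state has a barrier of 5.1 kcal/mol above the complex of the two partners, in electronic energy at B3LYP-D3(BJ)/def2-SVP in the gas phase. Next to that number goes a barrier of 7.2 kcal/mol above the complex of the two partners, in electronic energy at ωB97M-V/def2-TZVP//B3LYP-D3(BJ)/def2-SVP in the gas phase.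

How far have the two forming bonds come there, on average, by bond order? The two forming bonds have made 23% of their change in bond order at the transition state, on average: by that measure (under 40% early, over 60% late) it is early; where it lies on the way, in per cent of the stretch, is another measure.

Now look again at C6-C5 and C2-C3 on the computed path: 100% into the stretch of the path in which the bonds change, the electronic energy at B3LYP-D3(BJ)/def2-SVP in the gas phase stands at 43.7 kcal/mol below the complex of the two partners; C6-C5 is 1.77 Å long (bond order 0.88), C2-C3 is 1.56 Å long (0.96).

The point at 100% of that stretch is not the path's end: its energy stands 22.9 kcal/mol above the minimum at the product end of the path. For the whole step the calculation gives a reaction energy that comes to -66.6 kcal/mol between the minima at the two ends of the path, in electronic energy at B3LYP-D3(BJ)/def2-SVP in the gas phase. On the same geometries the more reliable ωB97M-V/def2-TZVP gives this step a reaction energy of -73.9 kcal/mol.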